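`C=[C:8](/[CH:9]=[CH:2]\C)[CH:5](N)[NH2:6]`

Two bonds have to break, N6-H6 and C5-C8, and one bond has to form, C2-H6. The reactant `C=[C:8](/[CH:9]=[CH:2]\C)[CH:5](N)[NH2:6]` carries two amino groups on C5, and C5 is attached to C8, the inner carbon of a branched diene. C8 is linked to C9, and C9 is joined by a double bond to C2, which bears a methyl group. H6 sits on N6 at one end of this chain of atoms, and C2 lies at the other end. When H6 passes from N6 to C2, the C9-C2 bond drops to a single bond and the C8-C9 bond rises to a double bond. C8 keeps its methylene group, so two double bonds meet at C8 in the product `C=[C:8]=[CH:9][CH2:2]C`. On the other side of the breaking C5-C8 bond, the C5-N6 bond rises to a double bond, and the second fragment is `[H]/[N:6]=[CH:5]/N`. At the saddle point the reacting atoms H6, N6, C5, C8, C9 and C2 form a ring of six atoms. All of this can be read from the drawn structures; the energies cannot. How high is the barrier of such a fragmentation, and how does the number depend on the level at which it is evaluated? The convention comes before any value: barriers are counted from the minimum at the reactant end of the path; unless something else is named they are given in electronic energy, in the gas phase, at B3LYP-D3(BJ)/def2-SVP. The saddle point and the minima on both sides were optimised at B3LYP-D3(BJ)/def2-SVP, and every other level is a single point on those geometries. For the step, on the geometries optimised at B3LYP-D3(BJ)/def2-SVP, the saddle point's and those of the minima on both sides, the barrier in electronic energy above the minimum at the reactant end of the path in the gas phase comes to 46.3 kcal/mol at B3LYP-D3(BJ)/def2-SVP, 47.0 kcal/mol at B3LYP/def2-SVP and 55.0 kcal/mol at ωB97M-V/def2-TZVP. What does the dispersion term contribute within the pair of levels that share a basis set? The computed answer is that at B3LYP-D3(BJ)/def2-SVP, in electronic energy, the D3(BJ) dispersion term moves the barrier, counted from the minimum at the reactant end of the path, by 0.7 kcal/mol, which counts as about the same. Next comes the level that differs in both respects: set against B3LYP-D3(BJ)/def2-SVP, ωB97M-V/def2-TZVP//B3LYP-D3(BJ)/def2-SVP raises the barrier, counted from the minimum at the reactant end of the path, by 8.7 kcal/mol, both in electronic energy in the gas phase. The remaining question is where the two fragments lie relative to the reactant. The geometry's own level yields a reaction energy of 11.9 kcal/mol in electronic energy between the minima at the two ends of the path at B3LYP-D3(BJ)/def2-SVP in the gas phase. Leaving out the dispersion term gives a reaction energy of 9.7 kcal/mol in electronic energy between the minima at the two ends of the path at B3LYP/def2-SVP//B3LYP-D3(BJ)/def2-SVP in the gas phase. The third evaluation comes to a reaction energy of 12.4 kcal/mol in electronic energy between the minima at the two ends of the path at ωB97M-V/def2-TZVP//B3LYP-D3(BJ)/def2-SVP in the gas phase.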